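On seeing `C[C@@H:6]1[C:4](=[O:9])[CH2:3][CH:7]=[C:2]1Cc1ccccc1>>C/[CH:6]=[C:2](\Cc1ccccc1)[CH:7]=[CH2:3].[C-:4]#[O+:9]`, the forecaster pictured the five-membered ring expelling its carbonyl carbon C4 along with O9 as carbon monoxide. The step drawn here, read from left to right, is a cheletropic loss of carbon monoxide from a cyclic ketone to a diene.

The drawing can be read atom by atom. The ring runs from C6 through C4, C3, C7 and C2 back to C6. C4 bears O9 through a double bond and is joined to the ring atoms C6 and C3, and the two ring bonds C6-C4 and C3-C4 break. C6 carries a methyl group and one hydrogen, C3 is a methylene carbon, C7 carries one hydrogen, and C2 carries the benzyl group. In the drawn reactant the ring's one carbon-carbon double bond lies between C2 and C7. C2-C7 drops to a single bond, while C6-C2 and C7-C3 each rise to a double bond. The four carbons C3, C7, C2 and C6 thus form the chain of the diene, with the methyl group on one end and a methylene group at the other, and the benzyl group stays on C2. C4 and O9 leave as carbon monoxide, drawn with a triple bond, a formal negative charge on carbon and a formal positive charge on oxygen.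

The forecaster expected the two breaking bonds to differ at the transition state. The forecaster reasoned that C6 is a secondary carbon bearing a methyl group. Partial cleavage of C6-C4 should therefore put positive and radical character on a better-stabilised centre than partial cleavage at the unsubstituted methylene C3. C6-C4 would then be the longer of the two bonds at the transition state, and C3-C4 would be the shorter. For the barrier, the forecaster argued that the carbon-oxygen bond would gain triple-bond character only late. The alkyl and benzyl substitution was thought to lower the barrier slightly relative to the bare ring. The forecaster assumed a reaction energy close to thermoneutral or mildly endothermic. It concluded that the transition state should be central.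

The optimised reactant has C6-C4 at 1.54 Å at the reactant end of the path and C3-C4 at 1.53 Å. Along the path both ring bonds to the carbonyl carbon stretch until the saddle point is reached. The saddle point of the step shows C6-C4 at 2.12 Å at the transition state. The forecast of 2.30 Å for C6-C4 is 0.18 Å longer than the calculated value. Its partner on the methylene side stands at C3-C4 at 2.13 Å. The forecast of 2.05 Å for C3-C4 is 0.08 Å shorter than the calculated value and counts as a hit. Set side by side, C6-C4 at the transition state, 2.12 Å, and C3-C4, 2.13 Å, are about the same.

For the bonding at that point, charges are IAO charges and bond orders are Wiberg bond orders in the IAO basis, at B3LYP-D3(BJ)/def2-SVP. The saddle point carries C6-C4 with a bond order of 0.40 at the transition state and C3-C4 with a bond order of 0.40. The drawn shift of the double bonds appears there as well, with C6-C2 with a bond order of 1.35 and C7-C3 with a bond order of 1.43 beside C2-C7 with a bond order of 1.40. The carbonyl bond of the leaving fragment appears as C4-O9 with a bond order of 2.24. The carbonyl carbon carries a charge of 0.39 e on C4 at the reactant end of the path, and then a charge of 0.20 e on C4 at the transition state.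

The next question is how far along the path the two breaking bonds stand. C6-C4 has covered 58% of the way to its product bond order, and C3-C4 has covered 59% of the way to its product bond order. On average the two breaking bonds stand at 59% of their change in bond order. C3-C4 and C6-C4 are about equally far along at the transition state, with a synchronicity of 1.00 at the transition state. The blind forecast that the transition state would be central holds: the transition state is central. Along the path the bonds change in one stage, and along the path C3-C4 and C6-C4 change together.

Height is the last question. Unless something else is named, an energy here is an electronic energy at ωB97M-V/def2-TZVP on geometries from B3LYP-D3(BJ)/def2-SVP in the gas phase, and a barrier is counted from the minimum at the reactant end of the path. For the step as a whole, the calculation has a reaction energy of 27.2 kcal/mol in electronic energy between the minima at the two ends of the path at ωB97M-V/def2-TZVP//B3LYP-D3(BJ)/def2-SVP in the gas phase. At this level, the step is more endothermic than the forecaster assumed. The surrounding medium comes next. Going from the gas phase to the SMD (solvation model based on density) continuum model of toluene at B3LYP-D3(BJ)/def2-SVP, in electronic energy, raises the barrier, counted from the reactant at its lowest located minimum, by 2.6 kcal/mol. Likewise, going from the gas phase to the SMD (solvation model based on density) continuum model of acetonitrile at B3LYP-D3(BJ)/def2-SVP, in electronic energy, raises the barrier, counted from the reactant at its lowest located minimum, by 3.3 kcal/mol. The barrier itself remains. Across the functionals, on the geometries optimised at B3LYP-D3(BJ)/def2-SVP, the saddle point's and those of the minima on both sides, the barrier in electronic energy above the minimum at the reactant end of the path in the gas phase comes to 53.4 kcal/mol at B3LYP-D3(BJ)/def2-SVP, 53.6 kcal/mol at M06-2X/6-311+G(d,p), 60.3 kcal/mol at PBE0-D3(BJ)/def2-SVP, 58.0 kcal/mol at ωB97X-D/def2-TZVP and 56.0 kcal/mol at ωB97M-V/def2-TZVP. The blind forecast of 45.0 kcal/mol for the barrier in electronic energy above the minimum at the reactant end of the path at ωB97M-V/def2-TZVP//B3LYP-D3(BJ)/def2-SVP in the gas phase lies 11.0 kcal/mol under the calculated value.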